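`CN1[CH2:1][CH:2]=[C:3](Oc2ccccc2)[CH2:9]1`

Which bonds have to be made and broken at H1, H9, C1 and C9 in `CN1[CH2:1][CH:2]=[C:3](Oc2ccccc2)[CH2:9]1>>Cn1[cH:1][cH:2][c:3](Oc2ccccc2)[cH:9]1.[H][H]`?

The step drawn here, read from left to right, is a loss of dihydrogen from a five-membered ring (a 1,4-elimination across the ring).

What does the reactant hold at these atoms? The reactant, `CN1[CH2:1][CH:2]=[C:3](Oc2ccccc2)[CH2:9]1`, has a five-membered ring of one nitrogen and four carbons, and the nitrogen carries a methyl group. C1 and C9 are the two ring carbons bonded to the nitrogen. Each is a methylene carbon with two hydrogens: H1 is one of the pair on C1, and H9 is one of the pair on C9.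

What lies between those two carbons? The run C1, C2, C3, C9 has C1 and C9 as its ends. C2 bears one hydrogen and is joined to C3 by a double bond. C3 bears no hydrogen; it carries a phenoxy group through the oxygen. The two ends therefore have different neighbours: C1 is bonded to the carbon with the hydrogen, and C9 to the carbon with the phenoxy group.

Which bonds to hydrogen change? H1-C1 breaks and C9-H9 breaks, one at each end of the run. H1-H9 is the one new bond, and it gives the dihydrogen molecule, `[H][H]`.

What is new in the ring? The product, `Cn1[cH:1][cH:2][c:3](Oc2ccccc2)[cH:9]1`, is a pyrrole. In its drawn ring, C1-C2 rises to a double bond, C3-C9 rises to a double bond, and C2-C3 drops to a single bond. C1 and C9 now bear one hydrogen each.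

Counted from the reactant at its lowest located minimum: electronic energies, gas phase, geometries from B3LYP-D3(BJ)/def2-SVP throughout. This step's barrier reads 48.9 kcal/mol at B3LYP/def2-SVP and 47.0 kcal/mol at B3LYP-D3(BJ)/def2-SVP, a move by -1.9 kcal/mol. Its class, 149 steps computed alike, has a median of -1.5 kcal/mol for that change, with eight of ten from -2.1 kcal/mol to -0.9 kcal/mol: this step lies inside that span. The barrier at B3LYP/def2-SVP with the class's median added came within 0.6 kcal/mol of the barrier at B3LYP-D3(BJ)/def2-SVP in eight of ten or more of these steps: allow for as much on a next step of the class. Held against this step: the sum, 47.4 kcal/mol, lies 0.4 kcal/mol from the barrier at B3LYP-D3(BJ)/def2-SVP, 47.0 kcal/mol: inside the allowance.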